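Student: How high is the barrier of this step, and how far does that number differ from one level of theory to another?

Tutor: Begin with the bonds, which the labels in the reaction let you read off: `O=C[C:1]1=[C:9](Cl)[CH2:5][O:2][C:8](=O)[CH2:6]1>>O=C[C:1]([C:9](Cl)=[CH2:5])=[CH2:6].O=[C:8]=[O:2]`. Two bonds break, C6-C8 and C5-O2, and both sit in the ring of six atoms C1, C9, C5, O2, C8 and C6. No bond forms between atoms that were apart. The rest is a change of bond order. C6-C1 rises to a double bond, C9-C5 rises to a double bond, O2-C8 rises to a double bond, and C1-C9 drops to a single bond. Walk round the ring and you can check this by hand. C8 already carries one doubly bonded oxygen, and with O2 doubly bonded to it as well, C8 has left the ring as carbon dioxide. C6, C1, C9 and C5 stay joined as a chain, with the formyl group still on C1 and the chlorine still on C9.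

As drawn, from left to right, this step is a retro-hetero-Diels-Alder loss of carbon dioxide from a 3,6-dihydro-2-pyranone to a diene.

The saddle point of this step and the minima on both sides were optimised at B3LYP-D3(BJ)/def2-SVP, and every other level here is a single point on those geometries. Some questions are open. How high does the saddle point stand above the reactant? What barrier does each of the other levels give? What reaction energy belongs to each level, and how large is each shift of the barrier against the level of the geometry?

The level is B3LYP-D3(BJ)/def2-SVP in the gas phase and the energies are given in electronic energy, unless something else is named; a barrier is counted from the reactant at its lowest located minimum. The calculation finds a 47.2 kcal/mol barrier in electronic energy above the reactant at its lowest located minimum at B3LYP-D3(BJ)/def2-SVP in the gas phase for the step as drawn.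

Now the other levels, one functional after another and one basis set after another. The first single point gives a 48.1 kcal/mol barrier in electronic energy above the reactant at its lowest located minimum at B3LYP/def2-SVP//B3LYP-D3(BJ)/def2-SVP in the gas phase. The next one gives a 44.6 kcal/mol barrier in electronic energy above the reactant at its lowest located minimum at B3LYP-D3(BJ)/def2-TZVP//B3LYP-D3(BJ)/def2-SVP in the gas phase. Then comes a 53.0 kcal/mol barrier in electronic energy above the reactant at its lowest located minimum at PBE0-D3(BJ)/def2-SVP//B3LYP-D3(BJ)/def2-SVP in the gas phase. After that stands a 55.1 kcal/mol barrier in electronic energy above the reactant at its lowest located minimum at ωB97X-D/def2-SVP//B3LYP-D3(BJ)/def2-SVP in the gas phase. The last single point gives a 51.1 kcal/mol barrier in electronic energy above the reactant at its lowest located minimum at ωB97X-D/6-311+G(d,p)//B3LYP-D3(BJ)/def2-SVP in the gas phase.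

Now the reaction energies, in the same order. The level of the geometry comes with a 2.8 kcal/mol reaction energy in electronic energy between the separate, relaxed molecules of the two sides at B3LYP-D3(BJ)/def2-SVP in the gas phase. The first single point has a -1.2 kcal/mol reaction energy in electronic energy between the separate, relaxed molecules of the two sides at B3LYP/def2-SVP//B3LYP-D3(BJ)/def2-SVP in the gas phase. The next one has a -3.4 kcal/mol reaction energy in electronic energy between the separate, relaxed molecules of the two sides at B3LYP-D3(BJ)/def2-TZVP//B3LYP-D3(BJ)/def2-SVP in the gas phase. Then comes a 10.0 kcal/mol reaction energy in electronic energy between the separate, relaxed molecules of the two sides at PBE0-D3(BJ)/def2-SVP//B3LYP-D3(BJ)/def2-SVP in the gas phase. After that stands a 6.3 kcal/mol reaction energy in electronic energy between the separate, relaxed molecules of the two sides at ωB97X-D/def2-SVP//B3LYP-D3(BJ)/def2-SVP in the gas phase. The last single point has a 0.5 kcal/mol reaction energy in electronic energy between the separate, relaxed molecules of the two sides at ωB97X-D/6-311+G(d,p)//B3LYP-D3(BJ)/def2-SVP in the gas phase.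

What remains is each shift of the barrier against the level of the geometry, again in the same order. Begin with the dispersion term. At B3LYP-D3(BJ)/def2-SVP, in electronic energy, the D3(BJ) dispersion term moves the barrier, counted from the reactant at its lowest located minimum, by 0.9 kcal/mol, which counts as about the same. Next comes the basis set. Going from B3LYP-D3(BJ)/def2-SVP to B3LYP-D3(BJ)/def2-TZVP//B3LYP-D3(BJ)/def2-SVP, in electronic energy in the gas phase, lowers the barrier, counted from the reactant at its lowest located minimum, by 2.6 kcal/mol. Then the second functional. Going from B3LYP-D3(BJ)/def2-SVP to PBE0-D3(BJ)/def2-SVP//B3LYP-D3(BJ)/def2-SVP, in electronic energy in the gas phase, raises the barrier, counted from the reactant at its lowest located minimum, by 5.7 kcal/mol. Two single points remain, and here is the first of them. Going from B3LYP-D3(BJ)/def2-SVP to ωB97X-D/def2-SVP//B3LYP-D3(BJ)/def2-SVP, in electronic energy in the gas phase, raises the barrier, counted from the reactant at its lowest located minimum, by 7.9 kcal/mol. Here is the second. Going from B3LYP-D3(BJ)/def2-SVP to ωB97X-D/6-311+G(d,p)//B3LYP-D3(BJ)/def2-SVP, in electronic energy in the gas phase, raises the barrier, counted from the reactant at its lowest located minimum, by 3.9 kcal/mol.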